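The question is what the five-membered ring of `COC(=O)[C:6]1=[C:4](OC(F)(F)F)[O:8][C:5](=[O:10])[C:7]1=[O:3]` does in this step and how high the barrier of that step is. The ring holds four carbons and one oxygen: C4, C5, C6, C7 and O8. C6 carries the methyl ester group and stands in a double bond to C4, and C4 carries the trifluoromethoxy group next to the ring oxygen O8. O8 links C4 to C5, a carbonyl carbon with its oxygen O10. C5 is bonded to C7, a second carbonyl carbon with its oxygen O3, and C7 is bonded back to C6, completing the ring. C5 has three neighbours, O8, C7 and O10, and two of them are ring atoms.

The reaction as drawn is `COC(=O)[C:6]1=[C:4](OC(F)(F)F)[O:8][C:5](=[O:10])[C:7]1=[O:3]>>COC(=O)[C:6]([C:4](OC(F)(F)F)=[O:8])=[C:7]=[O:3].[C-:5]#[O+:10]`. The right side holds two molecules, `COC(=O)[C:6](=[C:7]=[O:3])[C:4](=[O:8])OC(F)(F)F` and `[C-:5]#[O+:10]`, and no ring is left. C5 has left with O10 as carbon monoxide, so both ring bonds at C5 are gone: O8-C5 breaks and C5-C7 breaks. Two bonds break, and none forms between atoms that were apart. The remaining ring atoms stay joined as an open chain, running from O8 through C4 and C6 to C7 and on to O3. Each atom that has lost a ring bond makes it good inside that chain. O8-C4 rises to a double bond, so O8 becomes a carbonyl oxygen and C4 a new ester carbon that still holds the trifluoromethoxy group. C6-C4 drops to a single bond. C7-C6 rises to a double bond, and C6, C7 and O3 make up a ketene unit, with C6 still carrying the methyl ester group. C5-O10, a double bond in the reactant, stands as a triple bond in carbon monoxide. As bookkeeping along the chain, C4 gains at O8 what it gives up at C6, C6 gains at C7 what it gives up at C4, and C7 gains at C6 what it gives up at C5.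

Energies are electronic, at B3LYP-D3(BJ)/def2-SVP; the barrier is counted from the minimum at the reactant end of the path; each number in a solvent rests on single points at the gas-phase geometries and is set against the gas phase; 0.5 kcal/mol or less counts as about the same. The calculation gives the loss of C5 and O10 a barrier of 17.0 kcal/mol in the gas phase. For acetonitrile, the conductor-like model raises the barrier by 2.3 kcal/mol; SMD raises it by 2.9 kcal/mol. For toluene, the conductor-like model raises the barrier by 1.3 kcal/mol; SMD raises it by 1.8 kcal/mol. Of the two solvents in the conductor-like model, acetonitrile gives the higher barrier, by 1.0 kcal/mol. The charges are IAO charges. The labelled atoms are the ring atoms C4, C5, C6, C7 and O8 with the carbonyl oxygens O3 and O10; at them O8-C5 and C5-C7 break, while O8-C4, C5-O10, C7-C6 and C6-C4 change their bond order, and C7-O3, drawn as a double bond on both sides, changes only in its computed order. Signs aside, the labelled atoms bear about as much charge at the transition state as at the reactant end of the path. Of every 100 steps computed alike whose labelled atoms bear about as much charge, signs aside, at the transition state, acetonitrile in the conductor-like model lowers the barrier in 48, leaves it about the same in 35 and raises it in 17: this step is one of the 17 with the higher barrier; in SMD acetonitrile raises this step's barrier.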